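`C[C:3]1=[C:8](c2cc(F)cc(F)c2)[CH2:1]S[CH2:6]1`

The bonds you have to make and break are H1-H6, H1-C1 and C6-H6, and this is the reaction that asks for them: `C[C:3]1=[C:8](c2cc(F)cc(F)c2)[CH2:1]S[CH2:6]1>>C[c:3]1[c:8](-c2cc(F)cc(F)c2)[cH:1]s[cH:6]1.[H][H]`. The step drawn here, read from left to right, is a loss of dihydrogen from a five-membered ring (a 1,4-elimination across the ring). What is the reactant? It is `C[C:3]1=[C:8](c2cc(F)cc(F)c2)[CH2:1]S[CH2:6]1`, a five-membered ring of four carbons and one sulfur, with a double bond between C3 and C8. C1 and C6 are the two methylene carbons, each bonded to the sulfur. Where do the departing hydrogens sit? H1 is on C1 and H6 is on C6, one on each methylene carbon. And what stands next to those carbons? C1 is bonded to C8, which carries a phenyl ring with fluorine at both meta positions, and C6 is bonded to C3, which carries a methyl group. The two hydrogens leave as `[H][H]`. What is new in the ring product, `C[c:3]1[cH:6]s[cH:1][c:8]1-c1cc(F)cc(F)c1`? It is a thiophene ring: C1-C8 rises to a double bond, C3-C6 rises to a double bond, and C8-C3 drops to a single bond, while C1 and C6 now bear one hydrogen each. Geometries from B3LYP-D3(BJ)/def2-SVP; on them electronic energies in the gas phase, barriers from the reactant at its lowest located minimum. At M06-2X/def2-TZVP this step's barrier is 63.7 kcal/mol, at ωB97M-V/def2-TZVP 62.7 kcal/mol: a move by -1.0 kcal/mol. Eight of ten of the 266 steps of its class computed alike show a move between -1.7 kcal/mol and -0.9 kcal/mol, with a median of -1.1 kcal/mol: this step lies inside that span. On a next step computed alike the M06-2X/def2-TZVP barrier and the class's median together estimate the barrier that ωB97M-V/def2-TZVP would give, allowance 0.6 kcal/mol: among the steps counted the allowance covered eight of ten or more. Before anything is added, this step's two barriers stand 1.0 kcal/mol apart; counting the median in, the sum is 62.6 kcal/mol, the distance 0.1 kcal/mol: within the allowance. This step is one of the 266 steps counted.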